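In the nitrone `C/[N+:3]([O-:1])=[CH:4]/c1ccc(F)cc1`, N3 carries a methyl group, is bonded to O1 and is doubly bonded to C4; N3 bears the formal positive charge and O1 the formal negative charge. C4 carries one hydrogen and a para-fluorophenyl group. In the alkyne `CC(=O)[C:2]#[CH:6]`, a triple bond joins C2 and C6. C2 carries an acetyl group, attached through its carbonyl carbon, and C6 is the terminal carbon, with one hydrogen. The product side holds one molecule, `CC(=O)[C:2]1=[CH:6][O:1][N:3](C)[C@H:4]1c1ccc(F)cc1`. The step drawn here, read from left to right, is a 1,3-dipolar cycloaddition of a nitrone to an alkyne.

Two bonds form. C4-C2 joins the carbon that carries the para-fluorophenyl group to the alkyne carbon that carries the acetyl group, and O1-C6 joins the oxygen to the terminal alkyne carbon. C4-N3 drops to a single bond, and C2-C6, a triple bond in the alkyne, is a double bond in the product. The new bonds close a five-membered ring of O1, N3, C4, C2 and C6, in which the one double bond lies between the two former alkyne carbons. The acetyl and para-fluorophenyl groups stand on the neighbouring ring atoms C2 and C4. The product carries no formal charges. C4 has four different substituents in the product and is a stereocentre, drawn with one configuration.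

The comparison is of electronic energies in the gas phase; both levels are run on one set of geometries, from B3LYP-D3(BJ)/def2-SVP; reaction energies are differences between the separate, relaxed molecules of the two sides. From B3LYP/def2-SVP to B3LYP-D3(BJ)/def2-SVP this step's reaction energy goes from -44.4 kcal/mol to -52.7 kcal/mol, a shift of -8.3 kcal/mol. For this class (416 counted steps), the shift has a median of -6.9 kcal/mol, eight of ten from -8.7 kcal/mol to -5.4 kcal/mol; this step, one of those counted, lies inside that span. With a further step of this class in hand, its reaction energy at B3LYP/def2-SVP less 6.9 kcal/mol stands for the one at B3LYP-D3(BJ)/def2-SVP; 1.8 kcal/mol is the margin, that span's farthest reach from its median; the margin tells how well the one level can stand in for the other in this class, not how accurate either is. Worked on this step, -44.4 kcal/mol less 6.9 kcal/mol makes -51.3 kcal/mol, where B3LYP-D3(BJ)/def2-SVP gives -52.7 kcal/mol; the difference, 1.4 kcal/mol, is inside the margin.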